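Look first at what hangs on the reacting atoms. The reactant `Nn1[c:2](N)[n:1][cH:8][cH:3]1` is a five-membered ring. C2 carries an amino group and sits between two ring nitrogens: N1 on one side, the nitrogen that bears the second amino group on the other. C3 carries a hydrogen and is joined to that same substituted nitrogen and to C8. C8 carries a hydrogen as well and is joined to N1.

What must happen to reach `NN1[C:2]2(N)[N:1]=[CH:8][CH:3]12`? A bond is drawn across the ring: C2-C3 forms. That new bond closes a three-membered ring of C2, C3 and the nitrogen with the amino group, and this small ring shares the new bond with a four-membered ring made of C2, C3, C8 and N1. In the product the double bond is drawn between C8 and N1. Nothing leaves and no atom migrates.

What would you say from the drawings alone? The forecaster reasoned that the flat ring gives up its cyclic stabilisation and that the two small fused rings are costly to build. It reasoned that the two amino groups would do nothing much to offset this cost. The product should therefore lie high above the reactant, so the forecaster expected a transition state that looks like the bicyclic product. The forecaster thought that bond making and the loss of the flat ring would come in one event, with no intermediate. For the barrier it guessed the cost of such a valence isomer plus a further amount for the return.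

Now walk the path. Two conventions come first: barriers are counted from the minimum at the reactant end of the path; unless something else is named they are given in electronic energy, in the gas phase, at B3LYP-D3(BJ)/def2-SVP, and the bond orders are of Wiberg's kind, in the IAO basis.

Keep your eye on the two carbons that are to be joined. 26% into the stretch of the path in which the bonds change, the electronic energy at B3LYP-D3(BJ)/def2-SVP in the gas phase stands at 95.2 kcal/mol above the minimum at the reactant end of the path; C2-C3 is 1.78 Å long (bond order 0.40).

Where is the saddle point? You find that the transition state lies at 35% of the stretch of the path in which the bonds change. How high is it? The top of this path corresponds to a barrier of 95.8 kcal/mol in electronic energy above the minimum at the reactant end of the path at B3LYP-D3(BJ)/def2-SVP in the gas phase. A single-point energy on the same geometry gives a barrier of 89.4 kcal/mol in electronic energy above the minimum at the reactant end of the path at ωB97M-V/def2-TZVP//B3LYP-D3(BJ)/def2-SVP in the gas phase. On the height, the blind forecast of 75.0 kcal/mol for the barrier in electronic energy above the minimum at the reactant end of the path at B3LYP-D3(BJ)/def2-SVP in the gas phase came out 20.8 kcal/mol too low. As to the place of the saddle point, the blind forecast that the transition state would be late does not hold: judged by how far the bond changes have come, the transition state is central.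

Go on to the product end and look at the same carbon pair once again. 99% into the stretch of the path in which the bonds change, the electronic energy at B3LYP-D3(BJ)/def2-SVP in the gas phase stands at 87.3 kcal/mol above the minimum at the reactant end of the path; C2-C3 is 1.49 Å long (bond order 0.90).

And how many events did you pass on the way? The blind forecast that the path would run in one stage holds: the path runs in one stage.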